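`[BH3-:3][NH3+:8].CC(C)(c1ccco1)[CH:9]=[O:7]>>[BH2:3][NH2:8].CC(C)(c1ccco1)[CH2:9][OH:7]`

`[BH3-:3][NH3+:8].COCC(C)(C)[CH:9]=[O:7]>>[BH2:3][NH2:8].COCC(C)(C)[CH2:9][OH:7]`

The pair shown is made of two reactions of a single class: from left to right as drawn, a transfer of two hydrogens from an amine borane to a carbonyl group each time.

Bench chemists look at the reagent column first, and here the 2-furyl member and the methoxymethyl member share one reagent and one boron product. The reagent is `[BH3-:3][NH3+:8]`, with boron B3 joined to nitrogen N8, and the product from it is `[BH2:3][NH2:8]`. On the left-hand side B3 carries a formal negative charge and N8 a formal positive one; on the right-hand side these charges are gone. The second molecule on the left-hand side is an aldehyde: `CC(C)([CH:9]=[O:7])c1ccco1` in the 2-furyl member, `COCC(C)(C)[CH:9]=[O:7]` in the methoxymethyl member. On the right-hand side it has become a primary alcohol, `CC(C)([CH2:9][OH:7])c1ccco1` and `COCC(C)(C)[CH2:9][OH:7]` in the same order. The right-hand side has two bonds that the left-hand side lacks, H8-O7 and H3-C9. Two bonds are gone, H8-N8 and B3-H3. C9-O7 drops to a single bond. One group changes from member to member: a 2-furyl ring in one, a methoxymethyl group in the other. It is attached to the carbon next to C9, one atom removed from the atoms whose bonds change, on the left-hand side and the right-hand side alike.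

A reaction energy is, for both members, the difference between the separate, relaxed molecules of the two sides, left-hand side subtracted from right-hand side; in the solvent model no structure is relaxed again: reactants and products stand as optimised in the gas phase; two reaction energies within 1.0 kcal/mol of each other are too close to call; otherwise the more negative one is named as the lower; neither the kind of energy nor the level changes: each number is an electronic reaction energy at B3LYP-D3(BJ)/def2-SVP.

For the reaction energy in the gas phase the calculation returns -23.9 kcal/mol for the 2-furyl member and -25.1 kcal/mol for the methoxymethyl member; the difference comes to 1.2 kcal/mol, and the lower value belongs to the methoxymethyl member.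

The reaction energies in a conductor-like polarizable continuum model of toluene are -17.6 kcal/mol (the 2-furyl member) and -19.1 kcal/mol (the methoxymethyl member); the methoxymethyl member's reaction energy is the lower of the two, by 1.5 kcal/mol.

The difference, the methoxymethyl member's reaction energy less the 2-furyl member's, is what a formal exchange would cost or give: the methoxymethyl member's reaction forwards together with the 2-furyl member's backwards.

The 2-furyl member's reaction energy shifts by +6.3 kcal/mol between the gas phase and the conductor-like model of toluene; the methoxymethyl member's shifts by +6.0 kcal/mol; the difference between the two changes by 0.3 kcal/mol, from -1.2 kcal/mol to -1.5 kcal/mol.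

Within the class (271 counted pairs from 249 reactions), the median sizes are 5.8 kcal/mol for the shift of a reaction energy and 0.4 kcal/mol for the change of a difference; in eight pairs out of ten the change stays at 0.7 kcal/mol or less; a lower member is named in the gas phase in 198 pairs; in the conductor-like model of toluene that member stays lower in 190, gives way in none, and the call is too close in 8; that count includes this pair.

Given a further pair from this class, take the difference as it stands in the gas phase and use that value in the conductor-like model of toluene: eight pairs out of ten stay within 0.7 kcal/mol; in 190 of the 198 ranked pairs the lower member stays the same; the 0.4 kcal/mol of a difference compares with 5.8 kcal/mol for a reaction energy on its own: at least double; what is measured is the change of medium, not the error of the continuum model.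

In this pair the difference changes by 0.3 kcal/mol, within the rule's 0.7 kcal/mol; the methoxymethyl member stays the lower member, in the gas phase and in the conductor-like model of toluene.

How often such an estimate holds was counted on some computed cases of the class; for further cases it may hold less often.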